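The question: for the step `N/[N:7]=[CH:9]/[CH:2]=O>>N[NH:7][CH:9]=[C:2]=O`, which bonds change between the named atoms, how large is the barrier, and where does this step stand among its like? C2 is the carbon of an aldehyde group: it bears the doubly bonded oxygen and the hydrogen H2, and its third bond goes to C9. C9 carries one hydrogen of its own and stands between C2 and N7, to which it is joined by a double bond. N7 bears no hydrogen, and its other neighbour is the nitrogen of an amino group with two hydrogens. The reactant `N/[N:7]=[CH:9]/[CH:2]=O` is the hydrazone of glyoxal, with one aldehyde group left free. It is an open chain of five heavy atoms, neutral as drawn, running from the amino nitrogen through N7, C9 and C2 to the oxygen. Steps of two public data sets, computed anew, with the same pattern of forming, breaking and order-changing bonds between the same elements make up its class. In this step H2 passes from C2 to N7, two atoms that are not bonded to each other in the drawn reactant, with C9 lying between them. The bond C2-H2 breaks and the bond N7-H2 forms. C2-C9, single as drawn in the reactant, rises to a double bond, and C9-N7 drops to a single bond. At the saddle point the reacting atoms N7, C9, C2 and H2 form a ring of four atoms. The carbon-oxygen bond stays double as drawn, and the bond from N7 to the amino nitrogen stays single as drawn. The product `N[NH:7][CH:9]=[C:2]=O` is a ketene, also neutral and open-chained: C2 bears no hydrogen and has double bonds to C9 and to the oxygen, and N7 bears the former H2. Gas phase, electronic energies, barriers from the minimum at the reactant end of the path; the geometries come from B3LYP-D3(BJ)/def2-SVP. -1.2 kcal/mol: by so much this step's barrier moves from M06-2X/def2-TZVP, 75.9 kcal/mol, to ωB97M-V/def2-TZVP, 74.7 kcal/mol. Its class, 90 steps computed alike, has a median of -0.9 kcal/mol for that change, with eight of ten from -1.3 kcal/mol to -0.3 kcal/mol: this step lies inside that span. What to allow for on a next step of this class computed alike: 0.6 kcal/mol around the barrier at M06-2X/def2-TZVP with the class's median added, as in eight of ten or more of these steps. For this step the sum is 75.0 kcal/mol and the barrier at ωB97M-V/def2-TZVP 74.7 kcal/mol: 0.3 kcal/mol apart, within the allowance; taken as it is, the barrier at M06-2X/def2-TZVP misses that at ωB97M-V/def2-TZVP by 1.2 kcal/mol; this step is one of the 90 steps counted.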